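`C[C:7](=[O:6])[C:4](c1ccccn1)=[C:1]=[O:2].C[C:5](C(F)(F)F)=[O:3]>>C[C:7]1=[C:4](c2ccccn2)[C:1](=[O:2])[O:3][C@:5](C)(C(F)(F)F)[O:6]1`

`C[C:7](=[O:6])[C:4](C1CCC1)=[C:1]=[O:2].C[C:5](C(F)(F)F)=[O:3]>>C[C:7]1=[C:4](C2CCC2)[C:1](=[O:2])[O:3][C@:5](C)(C(F)(F)F)[O:6]1`

One class holds both reactions shown: taken from left to right as drawn, either one is a [4+2] cycloaddition of an alpha-oxoketene with a carbonyl compound to a 1,3-dioxin-4-one.

One group is changed between the two reactions: the 2-pyridyl member has a 2-pyridyl group on C4, joined through the ring carbon next to the nitrogen, and the cyclobutyl member has a cyclobutyl group, a four-membered carbon ring, on C4. The left-hand side of each reaction holds two molecules. One is the alpha-oxoketene, in which C4 is double-bonded to C1, C1 is double-bonded to O2, and C4 also bears an acetyl group with C7 as its carbonyl carbon and O6 as its oxygen. The other is the same ketone in both members: its carbonyl carbon C5 bears a methyl group and a trifluoromethyl group, and its oxygen is O3. The right-hand side of each reaction holds one molecule with a six-membered ring. That ring runs from C1 through O3, C5, O6, C7 and C4 and back to C1. Two bonds form: O6-C5 and C1-O3. C7-C4 rises to a double bond. O6-C7 drops to a single bond. C4-C1 drops to a single bond. C5-O3 drops to a single bond. On both sides the changed group is bonded directly to C4, an atom whose bonds change.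

The four numbers rest on the structures optimised at B3LYP-D3(BJ)/def2-SVP; for both members the reaction energy is taken between the separate, relaxed molecules of the two sides, right-hand side less left-hand side; only the level changes; the reaction energies stay electronic and in the gas phase; two reaction energies within 1.0 kcal/mol of each other are too close to call; otherwise the more negative one is named as the lower. The 2-pyridyl member's reaction energy at M06-2X/def2-TZVP amounts to -30.3 kcal/mol, the cyclobutyl member's to -32.0 kcal/mol; the two differ by 1.7 kcal/mol, with the cyclobutyl member the lower. At ωB97M-V/def2-TZVP, -28.7 kcal/mol is computed as the reaction energy of the 2-pyridyl member, -31.1 kcal/mol as that of the cyclobutyl member: the cyclobutyl member is lower in reaction energy by 2.4 kcal/mol. Run the cyclobutyl member's reaction forwards and the 2-pyridyl member's backwards, on paper: the energy of that exchange is the cyclobutyl member's reaction energy less the 2-pyridyl member's. The step from M06-2X/def2-TZVP to ωB97M-V/def2-TZVP changes the reaction energy of the 2-pyridyl member by +1.6 kcal/mol and that of the cyclobutyl member by +0.9 kcal/mol; the difference was -1.7 kcal/mol and becomes -2.4 kcal/mol: a change of 0.7 kcal/mol. From 468 reactions of this class 824 pairs were formed and counted: signs aside, the median is 1.9 kcal/mol for a reaction energy's shift and 0.3 kcal/mol for a difference's change, and 0.5 kcal/mol bounds the change in eight pairs out of ten; of 567 pairs with a lower member at M06-2X/def2-TZVP, that member is still the lower at ωB97M-V/def2-TZVP in 527, the other one in none, and the call is too close in 40; that count includes this pair. Looking ahead to the next pair of this class, no correction is applied: the difference at M06-2X/def2-TZVP is taken over at ωB97M-V/def2-TZVP, and eight times out of ten that misses by 0.5 kcal/mol or less; the lower member stays the lower in 527 of 567 pairs that can be ranked; single reaction energies are shifted at least twice as much, 1.9 kcal/mol against 0.3 kcal/mol in the median; what is measured is the change of level, not the error of either level. This pair's own difference changes by 0.7 kcal/mol between the two settings, outside the rule's 0.5 kcal/mol; and the cyclobutyl member keeps the lower reaction energy from M06-2X/def2-TZVP to ωB97M-V/def2-TZVP.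

How often such an estimate holds was counted on some computed cases of the class; for further cases it may hold less often.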